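`CO[C:2]1=[CH:7][CH:6]=[CH:4][C@@H:3]1[SiH3:1]>>CO[C:2]1([SiH3:1])[CH:7]=[CH:6][CH:4]=[CH:3]1`

`c1coc([C:2]2=[CH:7][CH:6]=[CH:4][C@H:3]2[SiH3:1])n1>>c1coc([C:2]2([SiH3:1])[CH:3]=[CH:4][CH:6]=[CH:7]2)n1`

The two reactions shown share their class: either one, taken from left to right as drawn, is a [1,5]-sigmatropic shift of a silyl group around a cyclopentadiene ring.

The methoxy member and the oxazol-2-yl member share a five-membered carbon ring of C2, C3, C4, C6 and C7, and a silyl group with its silicon atom Si1. On the left-hand side of each, Si1 stands on C3, a ring carbon that also bears a hydrogen. On the right-hand side of each, Si1 stands on C2, and C3 bears the hydrogen alone. The bond Si1-C2 forms, and Si1-C3 is lost. In the ring, C3-C4 and C7-C6 each rise to a double bond, and C2-C7 and C6-C4 each drop to a single bond. The one group that is changed is the group on C2. In the methoxy member it is a methoxy group, bound through its oxygen. In the oxazol-2-yl member it is a five-membered ring holding one oxygen and one nitrogen, bound through the carbon that lies between those two atoms. On the left-hand side this group stands on C2, an atom whose bonds change and the ring neighbour of C3. On the right-hand side it stands on the same atom, now beside Si1.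

The same structures, those optimised at B3LYP-D3(BJ)/def2-SVP, are used at both levels; lower means further towards the negative; at 1.0 kcal/mol or less apart, two reaction energies are too close to call; one definition serves both members: right-hand side less left-hand side, taken between the reactant and the product, each at its lowest located minimum; gas phase and electronic energy are common to the four reaction energies.

The methoxy member has a reaction energy of 14.5 kcal/mol at M06-2X/def2-TZVP, the oxazol-2-yl member one of 7.1 kcal/mol; the difference comes to 7.4 kcal/mol, and the lower value belongs to the oxazol-2-yl member.

At ωB97M-V/def2-TZVP the reaction energy of the methoxy member is 14.1 kcal/mol and that of the oxazol-2-yl member 6.4 kcal/mol; the two differ by 7.7 kcal/mol, with the oxazol-2-yl member the lower.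

Subtracting the methoxy member's reaction energy from the oxazol-2-yl member's gives the energy of a formal exchange: the oxazol-2-yl member's reaction forwards, the methoxy member's backwards.

On going from M06-2X/def2-TZVP to ωB97M-V/def2-TZVP the reaction energy of the methoxy member shifts by -0.4 kcal/mol, the one of the oxazol-2-yl member by -0.7 kcal/mol; that takes the difference from -7.4 kcal/mol to -7.7 kcal/mol: a change of 0.3 kcal/mol.

For this class the count runs over 132 pairs, which draw on 107 reactions: the median sizes are 0.4 kcal/mol for the shift of a reaction energy and 0.3 kcal/mol for the change of a difference; in eight pairs out of ten the change stays at 0.6 kcal/mol or less; 114 pairs can be ranked at M06-2X/def2-TZVP, and at ωB97M-V/def2-TZVP the ranking is unchanged in 111, reversed in none and lost, as too close, in 3; this pair is part of that count.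

On a further pair from this class, the difference at M06-2X/def2-TZVP is kept as the estimate at ωB97M-V/def2-TZVP, with 0.6 kcal/mol either way covering eight cases out of ten; the lower member stays the lower in 111 of 114 pairs that can be ranked; one reaction energy alone shifts by 0.4 kcal/mol in the median, more than the 0.3 kcal/mol of a difference but short of double; whether either level is right in itself, these counts do not say.

Held against that rule, this pair's difference changes by 0.3 kcal/mol, within the rule's 0.6 kcal/mol; and the oxazol-2-yl member keeps the lower reaction energy from M06-2X/def2-TZVP to ωB97M-V/def2-TZVP.

How often such an estimate holds was counted on some computed cases of the class; for further cases it may hold less often.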